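Which bonds have to be made and broken in this step, and how high is its barrier: `CC(C)(C)O[C:1]1=[CH:3][C@H:9](C)[N:6]=[N:4][CH2:2]1>>CC(C)(C)O[C:1](/[CH:3]=[CH:9]\C)=[CH2:2].[N:4]#[N:6]`?

The step drawn here, read from left to right, is a retro-Diels-Alder loss of dinitrogen from a 3,6-dihydropyridazine to a diene.

The bonds that have to break are C9-N6 and C2-N4, the two single bonds that tie the pair of nitrogen atoms to the carbon frame. Every bond that is made joins two atoms that are already bonded in the reactant. C9-C3 rises to a double bond, C1-C2 rises to a double bond, and N4-N6 goes from a double bond to a triple bond. C3-C1, the double bond of the ring as drawn, drops to a single bond.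

Now the reactant itself, `C[C@H:9]1[CH:3]=[C:1](OC(C)(C)C)[CH2:2][N:4]=[N:6]1`. It is a neutral six-membered ring of four carbon atoms and two nitrogen atoms, and going round it you meet C1, C3, C9, N6, N4 and C2. C1 bears the tert-butoxy group through its oxygen atom, and that carbon-oxygen bond stays intact in this step. C3 bears one hydrogen. C9 bears one hydrogen and a methyl group, and it is the stereocentre of the ring. C2 is a methylene carbon between C1 and N4. N4 and N6 carry no substituents.

One molecule becomes two neutral molecules, and the ring is gone. N4 and N6 are now dinitrogen, `N#N`. The four ring carbons now form the open chain of the diene `[CH2:2]=[C:1](/[CH:3]=[CH:9]\C)OC(C)(C)C`, with a methylene end at C2 and the tert-butoxy group still on C1. The new C9-C3 double bond is drawn cis, with C1 and the methyl group on the same side, and C9 is a stereocentre no longer.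

Counted from the reactant at its lowest located minimum; in this class one molecule passes through the saddle point; all at B3LYP-D3(BJ)/def2-SVP, geometries and harmonic frequencies too, as an ideal gas at 298.15 K and 1 atm. A Gibbs free energy of activation adds to the electronic barrier the changes in zero-point energy, thermal enthalpy and, times minus the temperature, entropy. This reaction's barrier: 13.6 kcal/mol in electronic energy, 11.1 kcal/mol in free energy; the correction is -2.5 kcal/mol. By itself the entropy term is -0.4 kcal/mol: on one molecule's way to the saddle point, translation and nearly all rotation stay as they were. Four in five of 337 counted reactions of the class show a correction from -2.3 kcal/mol to -1.3 kcal/mol, median -1.9 kcal/mol; here it lies under that range. What to try on a further reaction of the class: take off 1.9 kcal/mol, allow a margin of 0.6 kcal/mol; at least four cases in five stayed inside that. For this reaction the median correction gives 11.7 kcal/mol, the computed barrier 11.1 kcal/mol: a gap of 0.6 kcal/mol, inside the margin; the margin is the longer of that range's two sides from the median, so a reaction beyond the end nearer the median can still lie inside it.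

How often such an estimate holds was counted on some computed cases of the class; for further cases it may hold less often.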